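Let us start with what is drawn. On one side we have `[CH:1]#[N+:3][O-:7]`, three heavy atoms in a row: C1 carries one hydrogen, N3 a formal positive charge, O7 a formal negative one. On the other side stands `[CH2:4]=[CH:6]CN1C(=O)C=CC1=O`, an imide ring whose nitrogen carries an allyl group. C4 is the terminal methylene end of that allyl group, and C6 is the inner alkene carbon, joined to the methylene group that leads to the imide nitrogen. The imide ring has a double bond of its own between its two carbonyl groups, and it stays as drawn. In the product `O=C1C=CC(=O)N1C[C@H:6]1[CH:1]=[N:3][O:7][CH2:4]1` the bond C1-C6 forms and the bond O7-C4 forms, so a ring closes. C1-N3 drops to a double bond, and C6-C4 drops to a single bond.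

What would one say from the structures alone? The forecaster reasoned that the imide ring, one methylene group away, could not conjugate with the alkene and should leave it close to a plain terminal olefin. It reasoned that the small unsubstituted dipole should add to such an alkene without much of a climb. The forecaster judged this orientation, oxygen to the terminal carbon, to be the less favoured one and expected some extra cost from it. For the reaction energy, the forecaster argued that two pi bonds would be traded for two sigma bonds, so the step should release a great deal of energy.

Now we need a convention: barriers are counted from the separated molecules; unless something else is named they are given in electronic energy, in the gas phase, at ωB97M-V/def2-TZVP//B3LYP-D3(BJ)/def2-SVP. For the saddle point, where the reacting atoms form a ring of five, the calculation finds a barrier in electronic energy above the separated molecules at ωB97M-V/def2-TZVP//B3LYP-D3(BJ)/def2-SVP in the gas phase that comes to 14.3 kcal/mol. On the height of this climb, the blind forecast of 12.0 kcal/mol for the barrier in electronic energy above the separated molecules at ωB97M-V/def2-TZVP//B3LYP-D3(BJ)/def2-SVP in the gas phase came out 2.3 kcal/mol too low. The blind forecast of -49.0 kcal/mol for the reaction energy in electronic energy between the separate, relaxed molecules of the two sides at ωB97M-V/def2-TZVP//B3LYP-D3(BJ)/def2-SVP in the gas phase came out 1.4 kcal/mol too high, which counts as a hit.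

That was the bare electronic energy, and we go on from there kind by kind. Zero-point energy is the vibrational energy that a molecule keeps even in its lowest state. With it included, going from electronic energy to electronic energy with zero-point energy at B3LYP-D3(BJ)/def2-SVP in the gas phase raises the barrier, counted from the separated molecules, by 1.6 kcal/mol. For the thermal step, going from electronic energy to enthalpy at B3LYP-D3(BJ)/def2-SVP in the gas phase moves the barrier, counted from the separated molecules, by 0.5 kcal/mol, which counts as about the same. Next on the board is the free energy, where going from electronic energy to free energy (harmonic, 1 atm) at B3LYP-D3(BJ)/def2-SVP in the gas phase raises the barrier, counted from the separated molecules, by 13.0 kcal/mol. Treating the low modes in the other way, we get a barrier in free energy (low modes after Grimme, 1 atm) above the separated molecules at ωB97M-V/def2-TZVP//B3LYP-D3(BJ)/def2-SVP in the gas phase that comes to 27.7 kcal/mol. With the other standard state we write down a barrier in free energy (low modes after Grimme, 1 M) above the separated molecules at ωB97M-V/def2-TZVP//B3LYP-D3(BJ)/def2-SVP in the gas phase that comes to 25.8 kcal/mol.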